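`CN([CH3:4])[c:2]1ncn[cH:1][c:5]1-[c:7]1[n:3](C2CC2)c2cc(F)c(F)cc2[n:6]1` is compound P. From the dimethylamino end, the amino nitrogen sits on C2 of a pyrimidine ring, C2 is bonded to C5, and C5-C7 joins that ring to a benzimidazole whose N3 carries a cyclopropyl ring and whose benzene ring carries fluorine atoms. `c1c[cH:8][c:11]2c(c1)cc[cH:9][c:12]2-[c:10]1[c:14]([NH:13]C2CCCCC2)n2ccccc2[n:15]1` is compound Q. From the far end of its naphthalene, the ring-fusion carbon C11 is bonded to C12, and C12-C10 joins the naphthalene to an imidazole ring fused to a pyridine ring; C9 is the other neighbour of C12, while C14 and N15 flank C10, and N13 on C14 carries a cyclohexyl ring. OrbMol v2 (a neural network potential) yielded energies and structures. The drawings share one layout at the moving part: a bond from a six-membered ring to the five-membered imidazole ring of a fused system. In each the step is a biaryl-type turn through the plane. They part in where the amino nitrogen sits: on the six-membered ring in compound P, on the five-membered ring in compound Q. Of the four atoms beside the axis of compound P, N3 bears a branched alkyl carbon, N6 is bare, C2 bears a nitrogen substituent and C1 bears a hydrogen. Going through the plane brings C2 of compound P past N6 and C1 past N3. The twist about C5-C7 of compound P reads 24° at the transition state, against about 55° at the start and about 55° at the end. At the saddle point, where C2 of compound P meets N6, H4···N6 is down to 2.42 Å. The measure is gas-phase electronic energy, from the starting minimum. Compound P crosses a saddle point 12.7 kcal/mol above the start for compound P. Each barrier comes from one starting conformer only. Counted from the start, the final form of compound P is 2.0 kcal/mol higher. Next to the axis of compound Q, C14 bears a nitrogen substituent, N15 is bare, C11 belongs to a fused ring and C9 bears a hydrogen. At the saddle point C11 of compound Q faces N15 and C9 faces C14. The angle between the two ring planes of compound Q goes from about 55° at the start to 12° in the transition structure and to about 50° at the end. At the transition state, where C11 of compound Q meets N15, H8···N15 is down to 2.12 Å. Where C9 of compound Q passes C14, H9···N13 closes to 2.25 Å at the transition state. C12-C10 of compound Q goes from 1.48 Å at the start to 1.49 Å in the transition structure and to 1.48 Å at the end. The same turn here meets a 4.0 kcal/mol barrier for compound Q. Each molecule has a single located saddle point here, and more may exist. End minus start of compound Q comes to 0.4 kcal/mol, and the two count as level. The potential approximates ωB97M-V in def2-TZVPD. Now set the two side by side. Compound P has the higher barrier, 8.7 kcal/mol above that of compound Q. The fluorine atoms of compound P and the pyridine ring of compound Q lie at the far ends of their drawings. These molecules differ in more than the groups beside the axis.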